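`C[CH:8]=[CH2:1].C[CH2:4][NH:9]N`

Which of the bonds C8-H4, C1-H9, H4-C4 and H9-N9 have to be made, and which have to be broken? Read it off the drawing: `C[CH:8]=[CH2:1].C[CH2:4][NH:9]N>>C/[CH:4]=[N:9]\N.C[CH2:8][CH3:1]`. Two carbon-hydrogen bonds form, a carbon-hydrogen bond breaks, a hydrogen-nitrogen bond breaks, a carbon-nitrogen single bond becomes a double bond and a carbon-carbon double bond becomes a single bond: this pattern the step shares with the other members of its class, steps that start from two molecules, all from a public data set, all recomputed at one level. For the class it counts which bonds change and which of them share an atom, nothing else in the molecules; no member has more than 10 non-hydrogen atoms.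

What are you looking at on the left? You have propene and ethylhydrazine. In propene, C8 carries the methyl group and one hydrogen, and the double bond C8-C1 joins it to the methylene end, C1. In ethylhydrazine, C4 is the methylene carbon of the ethyl group: it bears the methyl group, H4 and a second hydrogen, and it is joined to N9. N9 bears H9 and the amino group. Which atom takes which hydrogen? H4 ends up on C8: C8-H4 forms and H4-C4 breaks. H9 ends up on C1: C1-H9 forms and H9-N9 breaks. And the heavy atoms? C4-N9 rises to a double bond and C8-C1 drops to a single bond. Where do the reacting atoms stand at the saddle point? There they form a ring of six atoms: C8, H4, C4, N9, H9 and C1. What is new on the right? You get propane, in which C8 and C1 each bear a new hydrogen, and a hydrazone, in which C4 now bears the methyl group and one hydrogen. Its N9 bears the amino group, drawn on the same side of the new double bond as that methyl group.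

B3LYP-D3(BJ)/def2-SVP for energies, geometries and harmonic frequencies alike, ideal gases at 298.15 K and 1 atm each; in this class two molecules meet at the saddle point, and barriers count from the separated molecules. A free energy of activation holds more than the electronic barrier: the changes in zero-point energy and thermal enthalpy, and the entropy change times minus the temperature. This step has an electronic barrier of 34.1 kcal/mol; in free energy it stands at 42.3 kcal/mol: a correction of +8.2 kcal/mol. +12.3 kcal/mol is the entropy term by itself: where two molecules moved and turned freely, one unit does so at the saddle point, and the rest has become vibration. Counted over 51 of the class's steps, the correction has a median of +8.4 kcal/mol; the middle four fifths reach from +7.5 kcal/mol to +9.2 kcal/mol; the step told here lies inside that range. Adding 8.4 kcal/mol to the electronic barrier of each of these steps gave the one in free energy to within 0.9 kcal/mol in at least four cases in five: the margin to keep. Checked on this step itself: 42.5 kcal/mol from the rule, 42.3 kcal/mol from the calculation, a distance of 0.2 kcal/mol, inside the margin. With the geometries unchanged, a better level, ωB97M-V/def2-TZVP, gives this step an electronic barrier of 44.5 kcal/mol.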